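`O=[N+]([O-])[C@@H:3]([CH2:4][CH:6]=[CH2:5])[CH:9]=[CH2:1]`

One new bond has to be made and one old bond given up. C5-C1 forms between the two terminal methylene ends, and C4-C3 breaks at the carbon that bears the nitro group. The starting diene is `O=[N+]([O-])[C@@H:3]([CH2:4][CH:6]=[CH2:5])[CH:9]=[CH2:1]` and what comes out is `O=[N+]([O-])/[CH:3]=[CH:9]/[CH2:1][CH2:5][CH:6]=[CH2:4]`.

What happens to the bonds in between? C6-C4 rises to a double bond and so does C3-C9. C5-C6 drops to a single bond, and C9-C1 does likewise. In the product C3 stands in a double bond while still carrying the nitro group, and the chain ends in a new vinyl group at C6 and C4.

Which shape do the reacting atoms take at the saddle point? C1, C9, C3, C4, C6 and C5 form a ring of six atoms there, and the shape of that ring is a boat.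

How high is this saddle point, and how does the answer depend on the kind of energy in which it is quoted? A convention is needed before any value is given: the level is ωB97M-V/def2-TZVP//B3LYP-D3(BJ)/def2-SVP in the gas phase and the energies are given in electronic energy, unless something else is named; a barrier is counted from the reactant at its lowest located minimum.

Within that convention the optimised structures yield a barrier in electronic energy above the reactant at its lowest located minimum at ωB97M-V/def2-TZVP//B3LYP-D3(BJ)/def2-SVP in the gas phase that comes to 46.1 kcal/mol.

What does the vibration at absolute zero do to it? The frequencies say that going from electronic energy to electronic energy with zero-point energy at B3LYP-D3(BJ)/def2-SVP in the gas phase lowers the barrier, counted from the reactant at its lowest located minimum, by 1.2 kcal/mol. The calculation then arrives at a barrier in electronic energy with zero-point energy above the reactant at its lowest located minimum at ωB97M-V/def2-TZVP//B3LYP-D3(BJ)/def2-SVP in the gas phase that comes to 44.9 kcal/mol.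

What does the thermal part add? For this step, going from electronic energy to enthalpy at B3LYP-D3(BJ)/def2-SVP in the gas phase lowers the barrier, counted from the reactant at its lowest located minimum, by 1.7 kcal/mol. The result is a barrier in enthalpy above the reactant at its lowest located minimum at ωB97M-V/def2-TZVP//B3LYP-D3(BJ)/def2-SVP in the gas phase that comes to 44.3 kcal/mol. The enthalpy of activation is the difference in heat content between the saddle point and the reactant, thermal contributions at the chosen temperature included.

And once the entropy term enters? Here going from electronic energy to free energy (harmonic, 1 atm) at B3LYP-D3(BJ)/def2-SVP in the gas phase moves the barrier, counted from the reactant at its lowest located minimum, by 0.1 kcal/mol, which counts as about the same.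

Does the treatment of the low modes matter? With the other treatment, going from electronic energy to free energy (low modes after Grimme, 1 atm) at B3LYP-D3(BJ)/def2-SVP in the gas phase moves the barrier, counted from the reactant at its lowest located minimum, by 0.4 kcal/mol, which counts as about the same, and the computed value is a barrier in free energy (low modes after Grimme, 1 atm) above the reactant at its lowest located minimum at ωB97M-V/def2-TZVP//B3LYP-D3(BJ)/def2-SVP in the gas phase that comes to 45.6 kcal/mol.

Does the standard state matter for a step with one reactant molecule and one saddle point? At the other standard state the model returns a barrier in free energy (harmonic, 1 M) above the reactant at its lowest located minimum at ωB97M-V/def2-TZVP//B3LYP-D3(BJ)/def2-SVP in the gas phase that comes to 46.1 kcal/mol.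

What remains is the harmonic value at the standard pressure, which for this rearrangement is a barrier in free energy (harmonic, 1 atm) above the reactant at its lowest located minimum at ωB97M-V/def2-TZVP//B3LYP-D3(BJ)/def2-SVP in the gas phase that comes to 46.1 kcal/mol.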